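Draw the two starting materials side by side, `[CH:8]1=[CH:5][C@H:3]2[CH:9]=[CH:1][C@@H:2]1[CH2:6][C@@H:4]2C1CCC1` and `c1coc([C@@H:4]2[CH2:6][C@H:2]3[CH:1]=[CH:9][C@@H:3]2[CH:5]=[CH:8]3)n1`, and the skeleton is the same. A six-membered ring carries two double bonds, C5-C8 and C1-C9, and its bridgeheads C2 and C3 are spanned by a saturated two-carbon bridge. C6 in that bridge is a plain methylene. C4 carries the group that varies. In one member this is a cyclobutyl group, a saturated four-membered ring. In the other it is an oxazol-2-yl group, a five-membered ring joined through its carbon between oxygen and nitrogen. The change therefore sits directly on an atom that loses a bond. C3-C4 breaks, C2-C6 breaks, and C6-C4 rises to a double bond. The six-membered ring leaves as benzene, and the bridge leaves as `C=CC1CCC1` or `C=Cc1ncco1`.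

The forecaster reasoned that the oxazol-2-yl ring could conjugate with the C6-C4 double bond as it builds. It also reasoned that this ring would accept electron density gathering at C4. It thought the cyclobutyl group would offer only a weaker effect. The forecaster concluded that the oxazol-2-yl member should have the lower barrier, and that the help at one end of the fragmentation would be real but diluted.

What follows is electronic energy at ωB97M-V/def2-TZVP on geometries from B3LYP-D3(BJ)/def2-SVP in the gas phase wherever nothing else is named, with each barrier counted from the reactant at its lowest located minimum. The blind forecast that the oxazol-2-yl member would have the lower barrier holds: the barrier in electronic energy above the reactant at its lowest located minimum at ωB97M-V/def2-TZVP//B3LYP-D3(BJ)/def2-SVP in the gas phase for the oxazol-2-yl member, 31.7 kcal/mol, is lower than that for the cyclobutyl member, 34.7 kcal/mol. On the size of the difference, the blind forecast of 2.5 kcal/mol for the gap by which the oxazol-2-yl member would lie below the other, both barriers taken in electronic energy above the reactant at its lowest located minimum at ωB97M-V/def2-TZVP//B3LYP-D3(BJ)/def2-SVP in the gas phase, came out 0.5 kcal/mol too small, which counts as a hit. Going from the oxazol-2-yl member to the cyclobutyl member, the barrier in electronic energy above the reactant at its lowest located minimum at ωB97M-V/def2-TZVP//B3LYP-D3(BJ)/def2-SVP in the gas phase of the cyclobutyl member lies 3.0 kcal/mol above that of the oxazol-2-yl member.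

Next come the two transition states. What happens at the bond that holds the changed carbon to the ring? Here, C3-C4 at the transition state of the oxazol-2-yl member, 2.27 Å, is longer than that bond at the transition state of the cyclobutyl member, 2.15 Å. The methylene end of the bridge is the other place to look, at C2-C6. For this bond, C2-C6 at the transition state of the oxazol-2-yl member, 1.93 Å, is shorter than that bond at the transition state of the cyclobutyl member, 2.05 Å.

Lengths are one measure, and bond orders are another. The bond orders are of Wiberg's kind, in the IAO basis, at B3LYP-D3(BJ)/def2-SVP. How far have the two breaking bonds come, counted over both? The mean share of their change in bond order that the two breaking bonds have made at the transition state of the oxazol-2-yl member, 50%, and that at the transition state of the cyclobutyl member, 49%, are about the same. Bond by bond, at the transition state of the oxazol-2-yl member, C2-C6 is less advanced than C3-C4. How evenly the pair of bonds moves is a separate question, and here the synchronicity at the transition state of the oxazol-2-yl member, 0.80, is smaller than that at the transition state of the cyclobutyl member, 0.95. As for the position along the path, the transition state is central in both members.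

One more thing to look at is where the step ends, with benzene and the alkene apart. On that score, the reaction energy in electronic energy between the separate, relaxed molecules of the two sides at ωB97M-V/def2-TZVP//B3LYP-D3(BJ)/def2-SVP in the gas phase for the cyclobutyl member, -0.9 kcal/mol, is higher than that for the oxazol-2-yl member, -2.1 kcal/mol.

Does the C3-C4 distance at the transition state go along with the barrier in this pair?

In this pair the lower barrier in electronic energy above the reactant at its lowest located minimum at ωB97M-V/def2-TZVP//B3LYP-D3(BJ)/def2-SVP in the gas phase goes with the longer C3-C4 distance at the transition state.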